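The trifluoroacetyl group of `O=C(C(F)(F)F)[C:6]1=[CH:3][C@@H:5]2O[C@H:7]1[CH:4]=[CH:1]2` sits on C6, a carbon of the double bond to C3, while C3 itself carries one hydrogen and no other substituent. C6 is bonded to C7 and C3 is bonded to C5. These two carbons, C5 and C7, are the bridgeheads: each carries one hydrogen and is bonded to the bridging oxygen. The remaining two carbons, C1 and C4, each carry one hydrogen and are joined by the second double bond of the bicycle, with C1 attached to C5 and C4 attached to C7.

Set out with its labels, the step is `O=C(C(F)(F)F)[C:6]1=[CH:3][C@@H:5]2O[C@H:7]1[CH:4]=[CH:1]2>>O=C(C(F)(F)F)[C:6]#[CH:3].o1[cH:5][cH:1][cH:4][cH:7]1`.

The step drawn here, read from left to right, is a retro-Diels-Alder loss of an alkyne from a 7-oxanorbornadiene to a furan.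

Reading the two sides against each other, C5-C3 and C7-C6 break. C6-C3 rises to a triple bond in the alkyne on the right. In the furan, C5-C1 and C4-C7 gain double-bond character and C1-C4 drops to a single bond. No bond to the bridging oxygen or to the trifluoroacetyl group stands among these changes. The open matter is how the changes are shared out along a single path.

The forecaster reasoned that the bicyclic framework and the furan to be formed should ease the cleavage. It thought the ketone on C6 should lower the cost of the electronic reorganisation at that end, and it expected a barrier a little under that of a bare parent reaction. The forecaster pictured both bonds breaking in a single event with one transition state and no intermediate, and it concluded that the path should run in one stage. The forecaster argued that the carbonyl group could accept electron density from C6. C7-C6 should then lengthen first, with C5-C3 lagging behind. The forecaster judged that the pull of forming the furan should place the transition state near the middle of the path, with both bonds stretched and neither severed, and it concluded that the position should count as central.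

Two conventions apply from here on. Energies are given in electronic energy at B3LYP-D3(BJ)/def2-SVP in the gas phase, unless something else is named, and a barrier is counted from the minimum at the reactant end of the path. The bond orders are of Wiberg's kind, in the IAO basis.

The two bonds to watch are those joining the bridgeheads to the former alkyne carbons, C5-C3 and C7-C6. 3% into the stretch of the path in which the bonds change, the electronic energy at B3LYP-D3(BJ)/def2-SVP in the gas phase stands at 11.6 kcal/mol above the minimum at the reactant end of the path; C5-C3 is 1.57 Å long (bond order 0.95), C7-C6 is 1.64 Å long (0.86).

Where on this stretch does the transition state lie? The transition state lies at 57% of the stretch of the path in which the bonds change. The blind forecast that the transition state would be central holds: judged by how far the bond changes have come, the transition state is central.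

How high is that point? The calculation places the top of the climb at a barrier of 30.7 kcal/mol in electronic energy above the minimum at the reactant end of the path at B3LYP-D3(BJ)/def2-SVP in the gas phase. Beside it stands a barrier of 39.0 kcal/mol in electronic energy above the minimum at the reactant end of the path at ωB97M-V/def2-TZVP//B3LYP-D3(BJ)/def2-SVP in the gas phase. On the height of the climb, the blind forecast of 29.0 kcal/mol for the barrier in electronic energy above the minimum at the reactant end of the path at B3LYP-D3(BJ)/def2-SVP in the gas phase was 1.7 kcal/mol too low, which counts as a hit.

Do the two breaking bonds change together or one after the other? C7-C6 reaches half of its change at 30% of the stretch of the path in which the bonds change, and C5-C3 reaches half of its change at 68% of that stretch. At the transition state, C5-C3 is less advanced than C7-C6. The blind forecast that C7-C6 would change before C5-C3 along the path holds: along the path C5-C3 lags behind C7-C6. The overall form of the profile is a separate matter: the forecast that the path would run in one stage does not hold: the path runs in two stages through a single transition state, with no minimum between them.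

Beyond the saddle point the same two bonds are worth reading again. 74% into the stretch of the path in which the bonds change, the electronic energy at B3LYP-D3(BJ)/def2-SVP in the gas phase stands at 28.8 kcal/mol above the minimum at the reactant end of the path; C5-C3 is 2.01 Å long (bond order 0.37), C7-C6 is 2.76 Å long (0.10).

At 74% of that stretch the path is not yet at its end: the energy there lies 15.4 kcal/mol above the minimum at the product end of the path. The step has a reaction energy of 13.4 kcal/mol in electronic energy between the minima at the two ends of the path at B3LYP-D3(BJ)/def2-SVP in the gas phase.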